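`[CH:2]#[N+:8][NH-:5].C[C:7](C1CC1)=[CH2:9]`

Two bonds have to be made, C2-C7 and N5-C9, and no pair of atoms bonded on the left comes apart on the right: `[CH:2]#[N+:8][NH-:5].C[C:7](C1CC1)=[CH2:9]>>C[C@:7]1(C2CC2)[CH:2]=[N:8][NH:5][CH2:9]1`. The step drawn here, read from left to right, is a 1,3-dipolar cycloaddition of a nitrile imine to an alkene. On the left stand two molecules. The first is a chain of three atoms: C2 at one end bears one hydrogen, N8 in the middle has a positive formal charge, and N5 at the other end bears one hydrogen and a negative formal charge. The second is an alkene whose C7 carries a methyl group and a cyclopropyl group, and whose C9 is a methylene end. On the right stands one molecule, a neutral five-membered ring of three carbons and two nitrogens. In that ring, C7 is bonded to C2 and C9, and N5 to N8 and C9. C2-N8, a triple bond on the left, is a double bond on the right. C7-C9 drops to a single bond. C7 is drawn with a defined configuration. Both levels are run on one set of geometries, from B3LYP-D3(BJ)/def2-SVP; the energies are electronic, in the gas phase; reaction energies are differences between the separate, relaxed molecules of the two sides. For this step the calculation gives a reaction energy of -60.4 kcal/mol at B3LYP-D3(BJ)/def2-SVP and of -65.8 kcal/mol at ωB97M-V/def2-TZVP; that is a shift of -5.4 kcal/mol. Within the class, over 323 counted steps, the median shift is -5.1 kcal/mol, with eight of ten between -6.4 kcal/mol and -2.9 kcal/mol; among those counted, this step lies inside that span. On a further step of the class, take 5.1 kcal/mol off its reaction energy at B3LYP-D3(BJ)/def2-SVP to estimate the one at ωB97M-V/def2-TZVP, usually to within 2.2 kcal/mol, that span's farthest reach from its median; the margin tells how well the one level can stand in for the other in this class, not how accurate either is. On this step: -60.4 kcal/mol less 5.1 kcal/mol gives -65.5 kcal/mol, where ωB97M-V/def2-TZVP gives -65.8 kcal/mol; the two values lie 0.3 kcal/mol apart, inside the margin.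

How often such an estimate holds was counted on some computed cases of the class; for further cases it may hold less often.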